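On seeing `c1ccc(C[C@H:4]([CH:6]=[CH2:9])[S:3][C:2]#[N:7])cc1>>c1ccc(C/[CH:4]=[CH:6]/[CH2:9][N:7]=[C:2]=[S:3])cc1`, the forecaster thought of the sulfur atom: a large, soft atom at one end of the ring should make for a long bond at the transition state.

The step drawn here, read from left to right, is a [3,3]-sigmatropic rearrangement of an allylic cyanate or thiocyanate to an isocyanate or isothiocyanate.

Start with what the drawing gives. C4 carries S3, a benzyl group and the C6-C9 double bond. S3 is joined to C2, the carbon of the cyano group, and N7 sits at the far end of that group. C9 is the bare methylene end of the alkene. The phenyl ring stands one methylene away from C4, and none of its bonds appear in the change. Two bonds are at stake: N7-C9 forms and S3-C4 breaks. In the same step C6-C9 drops to a single bond, C4-C6 rises to a double bond, C2-S3 rises to a double bond, and N7-C2 drops to a double bond. The atoms C4, C6, C9, N7, C2 and S3 make a ring of six at the transition state.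

The forecaster reasoned that a secondary C4 would weaken the carbon-sulfur bond. It reasoned that the attached alkyl group would ease any positive character at C4. The forecaster concluded that breaking S3-C4 would cost less than in an unsubstituted allyl case, and it guessed a figure for the barrier from that. S3-C4 was expected to stretch well past its normal single-bond length at the transition state. N7-C9 should sit at the distance of a bond just beginning to form. The forecaster argued that the step should release energy, with a triple-bonded thiocyanate becoming a steadier isothiocyanate. The forecaster weighed that against a ring with long, uneven bonds and concluded that the transition state would be central.

Take the breaking bond. The calculation opens with an S3-C4 distance of 1.89 Å at the reactant end of the path and reaches an S3-C4 distance of 2.63 Å at the transition state. The forecast of 2.55 Å for S3-C4 turned out 0.08 Å too short, which counts as a hit.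

Now the nitrogen end of the ring. The optimised path carries this pair of atoms to an N7-C9 distance of 1.44 Å at the product end of the path, by way of an N7-C9 distance of 2.16 Å at the transition state. The forecast of 2.25 Å for N7-C9 turned out 0.09 Å too long, which counts as a hit.

Distances are one way to read a structure, and there is a second. By bond order is meant the Wiberg bond order in the IAO basis, by charge the IAO charge, at B3LYP-D3(BJ)/def2-SVP. The two bonds in play carry a bond order of 0.29 for N7-C9 at the transition state and a bond order of 0.30 for S3-C4. The cyano end of the ring shows a bond order of 2.41 for N7-C2 and a bond order of 1.51 for C2-S3. The allyl end shows a bond order of 1.48 for C4-C6 and a bond order of 1.46 for C6-C9.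

Next, the two heteroatoms. Sulfur opens with 0.21 e on S3 at the reactant end of the path and comes to -0.02 e on S3 at the transition state. Nitrogen opens with -0.24 e on N7 at the reactant end of the path and comes to -0.30 e on N7 at the transition state.

How far has each bond travelled? N7-C9 has covered 30% of the way to its product bond order, and S3-C4 has covered 67% of the way to its product bond order. The two forming and breaking bonds have made 48% of their change in bond order on average. The same structure has a synchronicity of 0.62 at the transition state. On the look of the transition state, the blind forecast that the transition state would be central holds: the transition state is central. At the transition state, S3-C4 is further along than N7-C9, and the path runs in one stage.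

The motion over the top comes with a single imaginary frequency of 255i cm-1. N7-C9 makes up 76% of the stretching of the two forming and breaking bonds in the imaginary mode, and S3-C4 makes up 24% of the stretching of the two forming and breaking bonds in the imaginary mode.

That leaves the energies. What follows is electronic energy at PBE0-D3(BJ)/def2-TZVP on geometries from B3LYP-D3(BJ)/def2-SVP in the gas phase, with each barrier counted from the minimum at the reactant end of the path, wherever nothing else is named. For the step from end to end, the calculation has a reaction energy that comes to -9.6 kcal/mol between the minima at the two ends of the path, in electronic energy at PBE0-D3(BJ)/def2-TZVP//B3LYP-D3(BJ)/def2-SVP in the gas phase.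

The climb itself comes out as a barrier that comes to 20.0 kcal/mol above the minimum at the reactant end of the path, in electronic energy at PBE0-D3(BJ)/def2-TZVP//B3LYP-D3(BJ)/def2-SVP in the gas phase. The blind forecast of 24.0 kcal/mol for the barrier in electronic energy above the minimum at the reactant end of the path at PBE0-D3(BJ)/def2-TZVP//B3LYP-D3(BJ)/def2-SVP in the gas phase turned out 4.0 kcal/mol too high.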